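Read the groups off the chain in `[H]/N=[CH:8]\[CH2:7]C/[C:1](O)=[N:5]\[H]>>[H]/N=[CH:8]\[NH:5][C:1]1(O)C[CH2:7]1`: C8 is an imine carbon with one hydrogen, and its nitrogen also bears one hydrogen; C7 next to it is a methylene group; C1 at the other end bears a hydroxyl group and a double bond to N5, which carries one hydrogen. Sorted by what happens to the bonds, this step stands with steps that start from one molecule, from a public data set, recomputed alike, in which likewise a carbon-carbon bond forms, a carbon-nitrogen bond forms, a carbon-carbon bond breaks and a carbon-nitrogen double bond becomes a single bond. Membership goes by the changing bonds and by which of them share an atom, not by what else the molecule bears; the largest member has 10 non-hydrogen atoms.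

What is the reactant, then? You have one open-chain molecule with four carbons in a row: C8, C7, a methylene group without a label, and C1. How many bonds form? Two: C7-C1 and C8-N5. How many break? One: C7-C8. The remaining change is at C1-N5, which drops to a single bond. What do the reacting atoms look like at the saddle point? There C1, N5, C8 and C7 form a ring of four atoms. And what is new in the product? You now find a cyclopropane ring, made of C1, C7 and the unlabelled methylene group. C1 now bears N5 through a single bond, beside its hydroxyl group and two ring carbons. N5 links C1 to C8, and C8 bears N5 in place of C7.

The geometries come from B3LYP-D3(BJ)/def2-SVP; the barriers, electronic energies in the gas phase, count from the minimum at the reactant end of the path. This step's barrier reads 93.4 kcal/mol at B3LYP-D3(BJ)/def2-SVP and 96.0 kcal/mol at ωB97M-V/def2-TZVP, a move by +2.6 kcal/mol. In its class, 101 steps computed alike, the same change comes to -0.3 kcal/mol in the median and to between -3.8 kcal/mol and +4.2 kcal/mol in eight of ten: this step lies inside that span. In the median the class hardly moves, by -0.3 kcal/mol: what matters is the allowance; the barrier at ωB97M-V/def2-TZVP of a next step computed alike is estimated by its barrier at B3LYP-D3(BJ)/def2-SVP with the class's median added, give or take 4.5 kcal/mol: eight of ten or more of the counted steps lay inside. If nothing is added, this step's barrier at B3LYP-D3(BJ)/def2-SVP is 2.6 kcal/mol off the one at ωB97M-V/def2-TZVP; the class's median added gives a sum of 93.1 kcal/mol, 2.9 kcal/mol away: within the allowance; on this step the median added makes the miss larger, not smaller. The 101 steps counted include this step.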